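Student: How high is the barrier for this hydrogen shift, and how close did a guess from the structures alone come?

Let us begin with what the forecaster could see, and what not. It saw the drawn structures, the list of bonds that change, and the level and medium of the calculation. It saw no energy, no length and no bond order. The reactant is `N[C:9]1=[CH:6][CH2:1][N+:7]([CH2-:8])=[CH:4]1` and the product is `N[c:9]1[cH:6][cH:1][n:7]([CH3:8])[cH:4]1`. In the reactant N7 carries a formal positive charge and the exocyclic carbon C8 a formal negative one, and C1 is the one ring carbon drawn with four single bonds. Between the two pictures C1-H1 breaks and C8-H1 forms. C1 and C8 are both bonded to N7, so the reacting atoms C1, N7, C8 and H1 make a ring of four at the saddle point. In the product both formal charges are gone, and C8 is a methyl group on N7.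

Now the reasoning. The forecaster reasoned that removing the two charges and giving the ring its full cyclic conjugation should put the product well below the reactant. From that it expected a transition state that looks like the reactant, with H1 still closer to C1 than to C8. The forecaster thought that the four-membered arrangement would cost energy. It also argued that H1 should be acidic and that C8 should be a strong base, so that the two would be well matched. The forecaster judged that the amino group on C9 would hold the transfer back only slightly. Weighing these, it expected a moderate barrier, a breaking bond stretched only a little, and a forming bond still long.

Next, what the calculation gives. In the reactant it puts C1-H1 at 1.09 Å in the reactant as the data set optimised it. The saddle point shows C1-H1 at 1.32 Å and C8-H1 at 1.65 Å at the transition state, and the product has C8-H1 at 1.09 Å in the product as the data set optimised it. For the electronic side a convention is needed: charges are IAO charges and bond orders are Wiberg bond orders in the IAO basis, at B3LYP-D3(BJ)/def2-SVP on the data set's geometries. The saddle point has a C1-H1 bond order of 0.55 at the transition state and a C8-H1 bond order of 0.36. On how far each has come: C1-H1 has made 41% of its change in bond order, and C8-H1 has made 37% of its change in bond order. On the pair: C1-H1 and C8-H1 are about equally far along at the transition state. The accepting carbon appears as C8 with a charge of -0.37 e in the reactant as the data set optimised it, and then as C8 with a charge of -0.47 e at the transition state.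

For the energies, one more convention: energies are given in enthalpy at ωB97X-D3/def2-TZVP in the gas phase, unless something else is named, and a barrier is counted from the reactant as the data set optimised it. Bond orders, charges and any energy named at B3LYP-D3(BJ)/def2-SVP are ours, on the geometries of the data set of Grambow, Pattanaik and Green; the energies at ωB97X-D3/def2-TZVP are that set's own; it checked that the motion of the imaginary mode fits the bonds that change, and it reports no path followed down from the saddle point. The data set lists this step in the opposite direction: the side told here as the reactant is the one that it lists as the product, and the barrier told here is counted from the data set's own energies of the saddle point and of that side. The calculation gives a barrier in enthalpy at ωB97X-D3/def2-TZVP in the gas phase (above the reactant as the data set optimised it) that comes to 47.8 kcal/mol. For the two sides it gives a -44.2 kcal/mol reaction energy in enthalpy at ωB97X-D3/def2-TZVP in the gas phase (between the two sides as the data set optimised them). The way back has a reverse barrier in enthalpy at ωB97X-D3/def2-TZVP in the gas phase (above the product as the data set optimised it) that comes to 91.9 kcal/mol.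

Now the verdicts, item by item. On the look of the saddle point: the blind forecast that the transition state would be early holds: this is an early transition state. On the breaking bond: the blind forecast of 1.33 Å for C1-H1 at the transition state was 0.01 Å too long, which counts as a hit. On the forming bond: the forecast of 1.48 Å for C8-H1 was 0.17 Å too short. On the barrier: the blind forecast of 22.0 kcal/mol for the barrier in enthalpy at ωB97X-D3/def2-TZVP in the gas phase (above the reactant as the data set optimised it) was 25.8 kcal/mol too low.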